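`C[CH:5]=[N+:4]=[N-:2].C/[CH:8]=[N:9]/c1ccc(Cl)cc1`

The bonds of this step change in a ring of five reacting atoms at the saddle point: C5, N4, N2, N9 and C8. The reaction as drawn is `C[CH:5]=[N+:4]=[N-:2].C/[CH:8]=[N:9]/c1ccc(Cl)cc1>>C[C@H:5]1[N:4]=[N:2][N:9](c2ccc(Cl)cc2)[C@@H:8]1C`.

As drawn, from left to right, this step is a 1,3-dipolar cycloaddition of a diazo compound to an imine.

What does the diazo compound bring to that ring? It brings a chain of three atoms. C5 is a carbon with one methyl group and one hydrogen, joined by a double bond to N4. N4 bears a formal positive charge and is joined by another double bond to the terminal N2, which bears a formal negative charge.

What does the imine bring? It brings two atoms, C8 and N9, joined by a double bond. C8 bears one methyl group and one hydrogen. N9 bears a phenyl ring with a chlorine atom at the para position, and neither atom carries a formal charge.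

Which bonds form? Two do, and each joins one molecule to the other. C5-C8 forms between the two carbon atoms. N2-N9 forms between the terminal nitrogen of the diazo compound and the nitrogen of the imine. C5 and N2, the two ends of the diazo chain, take up these bonds, and C8 and N9 are their partners.

What becomes of the bonds already drawn? C5-N4 drops to a single bond, and C8-N9 drops to a single bond. N4-N2 is drawn as a double bond on both sides of the arrow. No bond to a methyl group, to a hydrogen or to the chlorophenyl ring is among those that change.

What is new in the product? C5-C8 and N2-N9 close a ring that runs through C5, N4, N2, N9 and C8. The formal charges on N4 and N2 are gone, and C5 and C8 are now drawn as stereocentres, each with its methyl group and its hydrogen.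

Both barriers count from the separated molecules, at B3LYP-D3(BJ)/def2-SVP, with geometries and harmonic frequencies of that level, as ideal gases at 298.15 K and 1 atm each; in this class two molecules meet at the saddle point.

Added here are the changes in zero-point energy and thermal enthalpy and the entropy term, which is minus the temperature times the change in entropy.

In electronic energy 11.4 kcal/mol, in free energy 26.0 kcal/mol: this reaction's correction comes to +14.6 kcal/mol.

The entropy term alone comes to +13.7 kcal/mol: at the saddle point two molecules move as one unit, and free motion has turned into vibration.

Over 54 counted reactions of the class: a median of +14.7 kcal/mol, +13.8 kcal/mol to +15.8 kcal/mol for four in five; here it lies inside that range.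

A margin of 1.1 kcal/mol around the electronic barrier plus 14.7 kcal/mol took in at least four in five of these reactions: keep it for a further reaction.

Here: 26.1 kcal/mol by the sum, 26.0 kcal/mol by the calculation: 0.1 kcal/mol apart, inside the margin.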